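Which bonds change in the step `CC(=O)[N-:5][N+:3](C)=[CH2:6].N#CC[CH:1]=[CH2:9]>>CC(=O)[N:5]1[N:3](C)[CH2:6][C@@H:1](CC#N)[CH2:9]1`, and how high is its barrier? An acetyl group sits on N5 and a methyl group sits on N3. C6 carries two hydrogens beside its double bond to N3. The two nitrogens are joined by a single bond, with the formal negative charge on N5 and the formal positive charge on N3, and the molecule is neutral overall. In the partner, C1 carries one hydrogen and a cyanomethyl group, so the cyano group stands one carbon away from C1. C9 is a methylene end with two hydrogens, doubly bonded to C1. As drawn, from left to right, this step is a 1,3-dipolar cycloaddition of an azomethine imine to an alkene.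

Both molecules are open chains as drawn, and the step joins them into one molecule with no atom lost. The reacting atoms are N5, N3 and C6 on one side and C1 and C9 on the other. Two bonds form, and each joins one molecule to the other. C6-C1 forms between the methylene end of the azomethine imine and the alkene carbon that bears the cyanomethyl group. N5-C9 forms between the nitrogen that bears the acetyl group and the methylene end of the alkene. C6-N3 drops to a single bond. C1-C9 drops to a single bond. The transition state of this step is exo. The product holds a new five-membered ring of N5, N3, C6, C1 and C9, and its nitrogens carry no formal charge. C1 is now a stereocentre, bearing one hydrogen and the cyanomethyl group inside the new ring's frame.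

Counted from the separated molecules: electronic energies, gas phase, geometries from B3LYP-D3(BJ)/def2-SVP throughout. From M06-2X/def2-TZVP to ωB97M-V/def2-TZVP this step's barrier goes from 11.7 kcal/mol to 11.6 kcal/mol: by -0.1 kcal/mol. Eight of ten of the 95 steps of its class computed alike show a move between -0.7 kcal/mol and +0.1 kcal/mol, with a median of -0.2 kcal/mol: this step lies inside that span. A small median move, -0.2 kcal/mol: on a next step of this class computed alike allow for 0.5 kcal/mol around the barrier at M06-2X/def2-TZVP with the median added: so near the sum came to the barrier at ωB97M-V/def2-TZVP in eight of ten or more of these steps. This step's own sum, 11.5 kcal/mol, misses its barrier at ωB97M-V/def2-TZVP by 0.1 kcal/mol: within the allowance.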